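When I look at a ring closure like this one, I start with what hangs on the atoms that have to meet. The phenyl member is drawn as `c1ccc([CH:6]=[N+:9]=[N-:5])cc1.N#CC[C:7]#[CH:4]>>N#CC[C:7]1=[CH:4][C@H:6](c2ccccc2)[N:9]=[N:5]1`. On the left stands the diazo compound `c1ccc([CH:6]=[N+:9]=[N-:5])cc1`. Its carbon, C6, carries one hydrogen and the phenyl ring, and it is bonded to the central nitrogen N9, which is bonded in turn to the end nitrogen N5. On the right stands the alkyne `N#CC[C:7]#[CH:4]`. Its end carbon C4 carries one hydrogen, and its inner carbon C7 carries a methylene group that ends in the cyano group.

That alkyne is the partner in all four members, and the chain of C6, N9 and N5 is there in all four as well, so every member has the same bonds to make. Two bonds form: C6-C4 and N5-C7. The reacting atoms C6, N9, N5, C7 and C4 form a ring of five atoms at the transition state. In the drawn product, C6-N9 drops to a single bond, and C4 and C7 are joined by a double bond where the alkyne had a triple one. The carbon with the group ends up bonded to the hydrogen-bearing end of the alkyne, and the carbon with the cyano chain ends up bonded to N5. The cyano group itself stays as drawn.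

What differs is one thing only: the group on C6, which sits directly on a reacting atom. Sorted by the atom that is bonded to C6, the four groups fall into three kinds. Two of them put a ring carbon there: the phenyl group already drawn, and the 4-chlorophenyl group of `[N-:5]=[N+:9]=[CH:6]c1ccc(Cl)cc1`, where the chlorine stands on the ring, opposite the carbon bonded to C6. The phenylsulfonyl group of `[N-:5]=[N+:9]=[CH:6]S(=O)(=O)c1ccccc1` puts sulfur there. That sulfur also bears two oxygens and a phenyl ring, and the ring has no bond of its own to C6. The tert-butyl group of `CC(C)(C)C=[N+]=[N-]` puts a saturated carbon there, with three methyl groups on it and no ring at all.

With the alkyne and the nitrogen chain the same throughout, the open questions all concern that one group. How high is the barrier with each group on C6? What does the whole step come to for each? How far have the two new bonds come at the transition state, and how evenly do they change?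

Now to the energies. Read every energy as electronic energy at ωB97M-V/def2-TZVP on geometries from B3LYP-D3(BJ)/def2-SVP in the gas phase unless the sentence names something else, and every barrier as measured from the separated molecules. The four groups on C6 line up in rising order of the barrier in electronic energy above the separated molecules at ωB97M-V/def2-TZVP//B3LYP-D3(BJ)/def2-SVP in the gas phase: the tert-butyl member, 11.2 kcal/mol; the phenyl member, 14.2 kcal/mol, and the 4-chlorophenyl member, 14.5 kcal/mol, and the phenylsulfonyl member, 15.2 kcal/mol, about the same. Across the four, the calculation finds a range of 4.0 kcal/mol between the lowest and the highest value of the barrier in electronic energy above the separated molecules at ωB97M-V/def2-TZVP//B3LYP-D3(BJ)/def2-SVP in the gas phase in the series.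

Next comes the whole step, from the two starting molecules to the finished ring. Over that step the members stand in rising order of the reaction energy in electronic energy between the separate, relaxed molecules of the two sides at ωB97M-V/def2-TZVP//B3LYP-D3(BJ)/def2-SVP in the gas phase: the tert-butyl member, -63.4 kcal/mol; the phenylsulfonyl member, -58.4 kcal/mol; the phenyl member, -56.4 kcal/mol, and the 4-chlorophenyl member, -56.2 kcal/mol, about the same.

For the transition state itself I turn to bond orders: the bond orders are of Wiberg's kind, in the IAO basis, at B3LYP-D3(BJ)/def2-SVP. By that yardstick, the transition state is early in all four members. How far has each new bond come, group by group? C6-C4 has made 29% of its change in bond order at the transition state of the phenyl member, and N5-C7 has made 23% of its change in bond order. With chlorine on the ring, C6-C4 has made 29% of its change in bond order at the transition state of the 4-chlorophenyl member, and N5-C7 has made 23% of its change in bond order. With sulfur on C6, C6-C4 has made 29% of its change in bond order at the transition state of the phenylsulfonyl member, and N5-C7 has made 21% of its change in bond order. With the saturated carbon on C6, C6-C4 has made 29% of its change in bond order at the transition state of the tert-butyl member, and N5-C7 has made 20% of its change in bond order.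

Then a further question: how evenly do the two new bonds change in each case? With a ring carbon on C6, the optimised structures have a synchronicity of 0.87 at the transition state of the phenyl member and a synchronicity of 0.87 at the transition state of the 4-chlorophenyl member. The sulfur group and the saturated carbon group come out at a synchronicity of 0.84 at the transition state of the phenylsulfonyl member and a synchronicity of 0.83 at the transition state of the tert-butyl member.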